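The bonds that have to break in `COC(=O)c1ccc([C@@H:8]2[CH:2]=[CH:1][CH2:4][S@@:7](=O)[O:9]2)cc1>>COC(=O)c1ccc(/[CH:8]=[CH:2]\[CH:1]=[CH2:4])cc1.O=[S:7]=[O:9]` are C4-S7 and C8-O9. The step drawn here, read from left to right, is a retro-hetero-Diels-Alder loss of sulfur dioxide from a sultine to a diene.

The reactant `COC(=O)c1ccc([C@@H:8]2[CH:2]=[CH:1][CH2:4][S@@:7](=O)[O:9]2)cc1` is a six-membered ring of four carbons, one sulfur and one oxygen. Going round it from the oxygen, O9 is joined to C8 and to S7. S7 is joined to C4 and also carries a second oxygen, unlabelled and doubly bonded. C4 is a methylene carbon joined to C1. C1 and C2 share the one carbon-carbon double bond of the ring, and C2 is joined to C8. C1 and C2 bear one hydrogen each. C8 bears one hydrogen and a benzene ring, and that benzene ring carries a methyl ester group para to C8. The ester group stays untouched throughout. C8 and S7 are both stereocentres as drawn, and the products have neither.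

Once C4-S7 and C8-O9 are broken, the ring has come apart into two molecules. C4-C1 rises to a double bond. C2-C8 rises to a double bond. C1-C2 drops to a single bond. O9-S7 rises to a double bond. At the saddle point the reacting atoms form a ring of six, and the shape is endo.

The diene `[CH2:4]=[CH:1]/[CH:2]=[CH:8]\c1ccc(C(=O)OC)cc1` ends in a methylene at C4 and bears the aryl group on C8, with that group and C1 cis across the C2-C8 double bond. In `O=[S:7]=[O:9]`, S7 holds O9 and the unlabelled oxygen.

Both barriers are electronic energies in the gas phase, counted from the reactant at its lowest located minimum, on geometries from B3LYP-D3(BJ)/def2-SVP. This step's barrier is 22.1 kcal/mol at B3LYP/def2-SVP and 20.2 kcal/mol at B3LYP-D3(BJ)/def2-SVP: it moves by -1.9 kcal/mol. Its class, 82 steps computed alike, has a median of -0.5 kcal/mol for that change, with eight of ten from -2.0 kcal/mol to +0.2 kcal/mol: this step lies inside that span. Between B3LYP/def2-SVP and B3LYP-D3(BJ)/def2-SVP the class's median move is small, -0.5 kcal/mol: on a next step of this class computed alike it is the allowance that counts: 1.5 kcal/mol around the barrier at B3LYP/def2-SVP with the median added, as in eight of ten or more of these steps. This step's own sum, 21.6 kcal/mol, misses its barrier at B3LYP-D3(BJ)/def2-SVP by 1.4 kcal/mol: within the allowance; taken as it is, the barrier at B3LYP/def2-SVP misses that at B3LYP-D3(BJ)/def2-SVP by 1.9 kcal/mol; this step is itself among the 82 steps counted.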